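Question: which bonds change in the step `O=[C:4]=[CH:8]F.C1CCC(C[CH:5]=[O:7])C1>>O=[C:4]1[C@H:8](F)[C@H:5](CC2CCCC2)[O:7]1`, and how high is its barrier in each calculation?

Answer: start with the groups on the reacting atoms. In the ketene `O=[C:4]=[CH:8]F`, the central carbon C4 holds a terminal oxygen by one double bond and C8 by a second double bond. C8 carries the fluorine and one hydrogen, so the fluorine stands one atom away from C4. In the aldehyde `[O:7]=[CH:5]CC1CCCC1`, C5 carries one hydrogen, a double bond to O7 and a methylene group. That methylene group links to a cyclopentane ring of five carbons, and this ring takes no part in the bond changes as drawn.

Each molecule therefore brings one double bond to the reacting atoms: C8-C4 from the ketene and C5-O7 from the aldehyde. The second double bond of the ketene, the one to the terminal oxygen, appears unchanged in the product as a carbonyl group on C4. Read across the arrow, C8 ends up bonded to C5, and C4 ends up bonded to O7, so a ring closes. Nothing leaves: every atom of both molecules stands in the product `O=C1O[C@@H](CC2CCCC2)[C@H]1F`.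

The product is a four-membered lactone, its ring made of three carbons and one oxygen. C8 now carries the fluorine and lies between C4 and C5. C5 carries the cyclopentylmethyl group and the ring oxygen O7. C8 and C5 are both stereocentres as drawn, each with one hydrogen.

No structure was relaxed in a solvent: each number there rests on single points at the gas-phase geometries and is set against the gas phase; energies are electronic, at B3LYP-D3(BJ)/def2-SVP, the barrier counted from the complex of the two partners; 0.5 kcal/mol or less counts as about the same.

For this step the calculation finds a barrier of 15.8 kcal/mol in the gas phase.

In the conductor-like model acetonitrile lowers the barrier by 1.5 kcal/mol and toluene lowers it by 0.8 kcal/mol.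

In SMD acetonitrile lowers the barrier by 2.3 kcal/mol and toluene lowers it by 1.4 kcal/mol.

The two continuum models part most for acetonitrile: SMD gives a barrier 0.8 kcal/mol lower than the conductor-like model.

The charges are IAO charges.

The labelled atoms are the central ketene carbon C4, the fluorine-bearing carbon C8, the aldehyde carbon C5 and the aldehyde oxygen O7: C8-C5 forms, C4-O7 forms, C8-C4 drops to a single bond and C5-O7 drops to a single bond.

The labelled atoms bear about as much charge, whatever its sign, at the transition state as at the reactant end of the path.

Take 100 steps computed alike whose labelled atoms bear about as much charge, signs aside, at the transition state: acetonitrile in the conductor-like model lowers the barrier in 51 of them, leaves it about the same in 33 and raises it in 16; this step is among the 51 with the lower barrier; in SMD acetonitrile lowers this step's barrier.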